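What do people mean by the barrier of this step, when one saddle point can be quoted as several numbers? Start with the drawing: `F/[CH:1]=[CH:9]/[CH:4]=[CH:5]/CCCC[CH:6]=[CH2:7]>>F[C@H:1]1[CH2:7][C@@H:6]2CCCC[C@H:5]2[CH:4]=[CH:9]1`. Fluorine sits on C1. A double bond joins C1 to C9, and another joins C4 to C5, with C9 and C4 bonded to each other. A tether of four methylene groups runs from C5 to C6, and C6 carries the terminal carbon C7 through a double bond. The step drawn here, read from left to right, is an intramolecular Diels-Alder reaction. Two bonds form: C5-C6 and C1-C7. C4-C9 rises to a double bond, while C5-C4, C9-C1 and C6-C7 each drop to a single bond. The product as drawn has two fused six-membered rings, and at the saddle point the ring fusion is trans.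

The forecaster reasoned that the plain terminal alkene offered no strong electronic push. It thought the fluorine would hardly change the intrinsic barrier. The forecaster judged the tether long enough to let the diene reach the alkene. It reasoned that the diene would have to rotate out of its extended form. The trans arrangement was thought to be slightly stretched. The forecaster expected a barrier typical of an unactivated case. The forecaster reasoned that two pi bonds would give way to two sigma bonds and a new ring. It expected the trans-fused product to settle comfortably and realise the full gain. The forecaster expected a strongly downhill step.

Now the convention: the level is ωB97M-V/def2-TZVP//B3LYP-D3(BJ)/def2-SVP in the gas phase, the energies are given in electronic energy and a barrier is counted from the reactant at its lowest located minimum, unless something else is named. The calculation finds a barrier of 25.6 kcal/mol at ωB97M-V/def2-TZVP//B3LYP-D3(BJ)/def2-SVP in the gas phase, in electronic energy, above the reactant at its lowest located minimum. The blind forecast of 27.0 kcal/mol for the barrier in electronic energy above the reactant at its lowest located minimum at ωB97M-V/def2-TZVP//B3LYP-D3(BJ)/def2-SVP in the gas phase proved 1.4 kcal/mol too high, which counts as a hit.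

Now walk through the kinds of energy. Zero-point energy brings a barrier of 26.6 kcal/mol at ωB97M-V/def2-TZVP//B3LYP-D3(BJ)/def2-SVP in the gas phase, in electronic energy with zero-point energy, above the reactant at its lowest located minimum. Enthalpy brings a barrier of 25.0 kcal/mol at ωB97M-V/def2-TZVP//B3LYP-D3(BJ)/def2-SVP in the gas phase, in enthalpy, above the reactant at its lowest located minimum. The free energy comes out as a barrier of 30.5 kcal/mol at ωB97M-V/def2-TZVP//B3LYP-D3(BJ)/def2-SVP in the gas phase, in free energy (harmonic, 1 atm), above the reactant at its lowest located minimum. Another treatment of the low modes gives a barrier of 29.2 kcal/mol at ωB97M-V/def2-TZVP//B3LYP-D3(BJ)/def2-SVP in the gas phase, in free energy (low modes after Grimme, 1 atm), above the reactant at its lowest located minimum.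

The standard state of a free energy for dissolved species is the fixed concentration at which each species is counted, in place of a fixed gas pressure. On that standard state the harmonic treatment gives a barrier of 30.5 kcal/mol at ωB97M-V/def2-TZVP//B3LYP-D3(BJ)/def2-SVP in the gas phase, in free energy (harmonic, 1 M), above the reactant at its lowest located minimum. The low modes after Grimme give a barrier of 29.2 kcal/mol at ωB97M-V/def2-TZVP//B3LYP-D3(BJ)/def2-SVP in the gas phase, in free energy (low modes after Grimme, 1 M), above the reactant at its lowest located minimum.

Next, keep the structures and change the method. One set of structures, the saddle point and the minima on both sides as optimised at B3LYP-D3(BJ)/def2-SVP, gives a barrier in electronic energy above the reactant at its lowest located minimum in the gas phase of 19.7 kcal/mol at B3LYP-D3(BJ)/def2-SVP, 20.0 kcal/mol at B3LYP-D3(BJ)/6-31G(d), 22.0 kcal/mol at M06-2X/6-31G(d), 25.6 kcal/mol at ωB97X-D/6-311+G(d,p) and 25.6 kcal/mol at ωB97M-V/def2-TZVP. From B3LYP-D3(BJ)/def2-SVP to B3LYP-D3(BJ)/6-31G(d)//B3LYP-D3(BJ)/def2-SVP the barrier, counted from the reactant at its lowest located minimum, moves by 0.3 kcal/mol: the two values count as about the same; both barriers are in electronic energy in the gas phase. From B3LYP-D3(BJ)/def2-SVP to M06-2X/6-31G(d)//B3LYP-D3(BJ)/def2-SVP the barrier, counted from the reactant at its lowest located minimum, rises by 2.3 kcal/mol; both barriers are in electronic energy in the gas phase. From B3LYP-D3(BJ)/def2-SVP to ωB97X-D/6-311+G(d,p)//B3LYP-D3(BJ)/def2-SVP the barrier, counted from the reactant at its lowest located minimum, rises by 5.9 kcal/mol; both barriers are in electronic energy in the gas phase.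

Last comes where the step leads. The path ends with a -49.7 kcal/mol reaction energy at ωB97M-V/def2-TZVP//B3LYP-D3(BJ)/def2-SVP in the gas phase, in electronic energy, between the minima at the two ends of the path. The geometry's own level shows a -46.8 kcal/mol reaction energy at B3LYP-D3(BJ)/def2-SVP in the gas phase, in electronic energy, between the minima at the two ends of the path. The two species show a -46.3 kcal/mol reaction energy at ωB97M-V/def2-TZVP//B3LYP-D3(BJ)/def2-SVP in the gas phase, in electronic energy, between the reactant and the product, each at its lowest located minimum. The blind forecast of -38.0 kcal/mol for the reaction energy in electronic energy between the reactant and the product, each at its lowest located minimum at ωB97M-V/def2-TZVP//B3LYP-D3(BJ)/def2-SVP in the gas phase proved 8.3 kcal/mol too high.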